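The 4-pyridyl member: `c1cc([C@@H:3]([O:1][CH:2]=[CH2:6])[CH:8]=[CH2:4])ccn1>>c1cc(/[CH:3]=[CH:8]\[CH2:4][CH2:6][CH:2]=[O:1])ccn1`. The oxazol-2-yl member: `c1coc([C@@H:3]([O:1][CH:2]=[CH2:6])[CH:8]=[CH2:4])n1>>c1coc(/[CH:3]=[CH:8]\[CH2:4][CH2:6][CH:2]=[O:1])n1`. The pair shown is made of two reactions of a single class: from left to right as drawn, a Claisen-type [3,3]-sigmatropic rearrangement of an allyl vinyl or allyl aryl ether, sulfide or amine each time.

Both reactions have the same six-atom chain, read along as C6, C2, O1, C3, C8, C4. Left-hand side, each member: an ether. O1 links a vinyl unit, C6 double-bonded to C2, to C3, and C3 also carries one hydrogen and another vinyl unit, C8 double-bonded to C4, with C6 and C4 as the methylene ends. Right-hand side, each member: an open-chain aldehyde, with C2 as the aldehyde carbon, then C6 and C4 as two methylene carbons, then C8 double-bonded to C3. Bond changes, for both members: C6-C4 forms, joining the two methylene ends. O1-C3 breaks. C2-O1 rises to a double bond and C3-C8 rises to a double bond. C6-C2 drops to a single bond and C8-C4 drops to a single bond. The one changed group is the ring on C3. The 4-pyridyl member has a six-membered ring with one nitrogen, bonded to C3 through the carbon opposite that nitrogen. The oxazol-2-yl member has a five-membered ring with one oxygen and one nitrogen, bonded to C3 through the carbon between those two atoms. On the left-hand side this group sits directly on C3, an end of the bond that breaks; on the right-hand side it sits on C3 again, now an end of the C3-C8 double bond.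

The same structures, those optimised in the gas phase, are used in both media; which member has the lower, that is the more negative, reaction energy is said only for differences above 1.0 kcal/mol; one definition serves both members: right-hand side less left-hand side, taken between the reactant and the product, each at its lowest located minimum; the level B3LYP-D3(BJ)/def2-SVP and electronic energy are common to the four reaction energies. The 4-pyridyl member's reaction energy in the gas phase amounts to -18.9 kcal/mol, the oxazol-2-yl member's to -26.2 kcal/mol, so that the oxazol-2-yl member lies 7.3 kcal/mol lower. In a conductor-like polarizable continuum model of acetonitrile the reaction energy of the 4-pyridyl member is -21.0 kcal/mol and that of the oxazol-2-yl member -26.5 kcal/mol: a difference of 5.5 kcal/mol, and the oxazol-2-yl member lies lower. Run the oxazol-2-yl member's reaction forwards and the 4-pyridyl member's backwards, on paper: the energy of that exchange is the oxazol-2-yl member's reaction energy less the 4-pyridyl member's. The step from the gas phase to the conductor-like model of acetonitrile changes the reaction energy of the 4-pyridyl member by -2.1 kcal/mol and that of the oxazol-2-yl member by -0.3 kcal/mol: the difference goes from -7.3 kcal/mol to -5.5 kcal/mol, a change of 1.8 kcal/mol. For this class the count runs over 1,477 pairs, which draw on 1,515 reactions: one reaction energy shifts by 1.1 kcal/mol and a pair's difference by 0.5 kcal/mol (median sizes); in eight pairs out of ten the difference changes by 1.1 kcal/mol at most; ranking is possible in the gas phase for 1,083 pairs: in the conductor-like model of acetonitrile the ranking comes out the same in 952, opposite in none, too close to call in 131; this pair is part of that count. For a pair of the class that was not counted, the difference in the conductor-like model of acetonitrile can be put equal to the one in the gas phase, a rule that is off by 1.1 kcal/mol or less eight times out of ten; the lower member stays the lower in 952 of 1,083 pairs that can be ranked; the 0.5 kcal/mol of a difference compares with 1.1 kcal/mol for a reaction energy on its own: at least double; the counts compare one setting with the other and give no verdict on the continuum model. The rule, applied to this pair, misses by 1.8 kcal/mol, outside the 1.1 kcal/mol allowed; the oxazol-2-yl member stays the lower member, in the gas phase and in the conductor-like model of acetonitrile.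

How often such an estimate holds was counted on some computed cases of the class; for further cases it may hold less often.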